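`c1[c:4]([n:7](-[c:5]2[c:3](C(F)(F)F)ccc[cH:1]2)[c:2](c1CNC1CCCCC1)C)[CH3:8]`, case A, opens at a cyclohexane ring, a saturated ring whose only substituent is an amine nitrogen. That nitrogen carries one hydrogen and runs through a methylene group to a pyrrole ring, and the pyrrole nitrogen, N7, is bonded to C5 of a benzene ring. The source of both geometries and energies is a neural network potential, OrbMol v2. Of the four atoms beside the axis of case A, C2 bears a methyl group, C4 bears a methyl group, C1 bears a hydrogen and C3 bears a trifluoromethyl group. In the flat form of case A C4 lines up with C1, and C2 with C3.

`C([c:11]1cc(CNC(=O)[C@@H]2C[C@@H](O)CN2C(=O)CC(C)(C)C)c[cH:12][c:9]1-[c:14]1[c:16]([CH3:13])nc[s:10]1)(F)(F)F`, case B, opens at a tert-butyl group on a methylene group, and that methylene leads to the carbonyl of an amide whose nitrogen sits in a pyrrolidine ring. The ring carries a hydroxyl group and, beside its nitrogen, a second amide, whose nitrogen runs through a methylene group to a benzene ring. C9 of that benzene ring is bonded to C14 of a thiazole ring, and the turn happens at C14-C9. Next to the axis of case B, C11 bears a trifluoromethyl group, C12 bears a hydrogen, C16 bears a methyl group and S10 is bare. In the flat form of case B C16 lines up with C12, and S10 with C11.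

`[n:22]1cc([c:23]([n:20]1-[c:17]1[c:19]([C:18](F)(F)F)ccc[n:24]1)[CH3:21])C(Nc1cc(C(NC2CC2)=O)ccc1C)=O`, case C, opens at a cyclopropane ring on an amide nitrogen. The amide carbonyl sits on a benzene ring that also carries a methyl group, and beside that methyl group a second amide nitrogen leads through its carbonyl to a pyrazole ring. N20 of the pyrazole is bonded to C17 of a pyridine ring, and this N20-C17 link is the one to follow. Next to the axis of case C, C23 bears a methyl group, N22 is bare, C19 bears a trifluoromethyl group and N24 is bare. At the top C23 of case C faces N24 and N22 faces C19.

Each shows a rotation around the bond linking two aromatic rings, through the plane. With those neighbours in view, how do the three barriers rank? The potential was built to copy ωB97M-V in def2-TZVPD. Start and end are drawn alike in all three, with every bond kept. The twist about N7-C5 of case A is about 85° at the outset, 16° at the top and about 90° at the finish. At the outset the twist about C14-C9 of case B is about 85°, at the top 2°, at the finish about 65°. The twist about N20-C17 of case C moves from about 50° through 1° at the top to about 55°. A turn about C19-C18 of case C comes with the motion. Now read the contact on the edge that carries the methyl group in each drawing. At the top, where C4 of case A meets C1, H8···H1 is down to 1.90 Å. On the edge where C16 of case B faces C12, the closest contact at the top is H13···H12 at 1.97 Å. At the top, where C23 of case C meets N24, H21···N24 is down to 2.57 Å.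

Numbers mean gas-phase electronic energy, counted from the first minimum. The paths run over a saddle point 37.6 kcal/mol above the start for case A and a climb of 10.9 kcal/mol to the saddle point for case B. The remaining path crosses a barrier of 4.8 kcal/mol for case C. One starting conformer of each molecule was followed. End minus start of case A comes to 0.1 kcal/mol, and the two count as level. A single transition state was found per molecule, and more may exist. The end minus the start of case B comes to 0.2 kcal/mol, and the two count as level. The barriers rise in the order case C, case B, case A. The end of case C lies at 0.2 kcal/mol against the start, which counts as level. These molecules differ in more than the groups next to the axis.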